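The forecaster had the drawn structures, the bonds that change, and the level and medium of the calculation; it had no computed energy, length or bond order. Partner A is `O=[C:3]=[CH:9]Cl`, which bears C3 and C9, and partner B is `N#Cc1cccc([CH:7]=[O:5])c1`, which bears O5 and C7. The product, `N#Cc1cccc([C@H:7]2[O:5][C:3](=O)[C@H:9]2Cl)c1`, carries a four-membered ring of three carbons and one oxygen, with the chlorine on one ring carbon and the aromatic ring with its cyano group on the neighbouring one. Two bonds form, C9-C7 and C3-O5. C9-C3 and C7-O5 are drawn double in the reactants and single in the product. That much anyone can read off the page.

The forecaster judged C3 to be the strongly electrophilic centre of partner A, sitting between two cumulated double bonds. It reasoned that the chlorine on C9 would pull electron density out of partner A and keep it reactive. The forecaster expected the oxygen lone pair of partner B to attack C3, and it expected the saddle point to show that carbon-oxygen bond developed and C9-C7 still long. The forecaster thought the cyano group would cut both ways: it should slow the donation from oxygen, and it should make C7 a readier partner for C9. The forecaster reasoned that no catalyst and no solvent would help a polar, zwitterion-like transition state, and it expected the barrier to pay for that lack. The forecaster reasoned that one developed bond and one barely started bond would average out to a central transition state.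

Now the calculation, starting with the energy. Barriers are counted from the separated molecules; unless something else is named they are given in electronic energy, in the gas phase, at ωB97M-V/def2-TZVP//B3LYP-D3(BJ)/def2-SVP. The saddle point between the two molecules and the ring has a single imaginary frequency of 359i cm-1, and the path has a single stage. How high is the pass? On the geometries optimised at B3LYP-D3(BJ)/def2-SVP, the saddle point's and those of the minima on both sides, the barrier in electronic energy above the separated molecules in the gas phase comes to 12.9 kcal/mol at B3LYP-D3(BJ)/def2-SVP, 18.7 kcal/mol at M06-2X/6-311+G(d,p), 16.3 kcal/mol at M06-2X/6-31G(d), 12.7 kcal/mol at PBE0-D3(BJ)/def2-TZVP and 18.8 kcal/mol at ωB97M-V/def2-TZVP. The blind forecast of 33.0 kcal/mol for the barrier in electronic energy above the separated molecules at ωB97M-V/def2-TZVP//B3LYP-D3(BJ)/def2-SVP in the gas phase came out 14.2 kcal/mol too high. The step as a whole comes with a reaction energy in electronic energy between the separate, relaxed molecules of the two sides at ωB97M-V/def2-TZVP//B3LYP-D3(BJ)/def2-SVP in the gas phase that comes to -34.6 kcal/mol.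

The climb can be split between the partners. The 20.0 kcal/mol of electronic energy to distort partner A, the 5.8 kcal/mol of electronic energy to distort partner B and the electronic interaction energy of -12.9 kcal/mol between them add up to the barrier of 12.9 kcal/mol in electronic energy above the separated molecules at B3LYP-D3(BJ)/def2-SVP in the gas phase. Looked at side by side, the electronic distortion energy of partner B at B3LYP-D3(BJ)/def2-SVP in the gas phase, 5.8 kcal/mol, is smaller than that of partner A, 20.0 kcal/mol. Orbitals are the other quick check a chemist makes on a pair of molecules. Partner A brings the HOMO of partner A at -6.6 eV at B3LYP-D3(BJ)/def2-SVP and partner B brings the LUMO of partner B at -2.6 eV at B3LYP-D3(BJ)/def2-SVP. The gap from the HOMO of partner A to the LUMO of partner B at B3LYP-D3(BJ)/def2-SVP, 4.0 eV, is smaller than the gap from the HOMO of partner B to the LUMO of partner A at B3LYP-D3(BJ)/def2-SVP, 5.5 eV.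

Back to the geometry, where the two new bonds can be read directly. Take the carbon-carbon bond: the path ends with C9-C7 at 1.56 Å at the product end of the path and the saddle point has C9-C7 at 2.46 Å at the transition state. The forecast of 2.45 Å for C9-C7 came out 0.01 Å too short, which counts as a hit. On the carbon-oxygen side, the ring ends up with C3-O5 at 1.37 Å at the product end of the path, while the saddle point has C3-O5 at 1.72 Å at the transition state. The forecast of 1.85 Å for C3-O5 came out 0.13 Å too long, which counts as a hit. The imaginary mode itself divides the motion between these two bonds. Of the stretching of the two forming bonds in the imaginary mode, C9-C7 makes up 13%, and of the stretching of the two forming bonds in the imaginary mode, C3-O5 makes up 87%.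

Lengths tell part of the story, and a bond order tells how much bonding is there. By bond order is meant the Wiberg bond order in the IAO basis, by charge the IAO charge, at B3LYP-D3(BJ)/def2-SVP. The new bonds stand with a bond order of 0.21 for C9-C7 at the transition state and a bond order of 0.48 for C3-O5. On the old bonds the same structure has a bond order of 1.37 for C9-C3 and a bond order of 1.36 for C7-O5. How far along is that, as a share of the whole change? C9-C7 has made 23% of its change in bond order, and C3-O5 has made 46% of its change in bond order. On average the two forming bonds stand at 34% of their change in bond order. The blind forecast that the transition state would be central does not hold: the saddle point is early.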